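Which bonds have to be made and broken in `[CH2:8]=[O+:3][O-:5].O=C1CC[CH:1]=[C:6]1Br>>O=C1CC[C@@H:1]2[O:5][O:3][CH2:8][C@:6]12Br`, and what stands on each of its two sides?

The step drawn here, read from left to right, is a 1,3-dipolar cycloaddition of a carbonyl oxide to an alkene.

Two bonds have to be made: C8-C6, from the methylene end of the carbonyl oxide to the bromine-bearing alkene carbon, and O5-C1, from the terminal oxygen of the carbonyl oxide to the other alkene carbon. No bond is drawn as breaking outright. C8-O3 drops to a single bond, and C6-C1 drops to a single bond.

The left side holds two molecules. The carbonyl oxide `[CH2:8]=[O+:3][O-:5]` is a chain of three heavy atoms, with C8 double-bonded to O3 at one end and O5 at the other. O3 bears the formal positive charge and O5 the formal negative charge. The alkene `O=C1CC[CH:1]=[C:6]1Br` is a five-membered cyclic ketone with its carbon-carbon double bond in the ring, between C1 and C6. C6 bears a bromine atom and stands next to the carbonyl carbon, while C1 bears a hydrogen atom.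

The right side holds one molecule, `O=C1CC[C@@H:1]2[O:5][O:3][CH2:8][C@:6]12Br`. Its new ring has five atoms, C1, O5, O3, C8 and C6, and is fused to the ketone ring along C6-C1. This product carries no formal charges. The drawing gives C1 and C6 defined configurations.

Everything here is at B3LYP-D3(BJ)/def2-SVP in the gas phase, the geometries and harmonic frequencies too; both reaction energies are differences between the separate, relaxed molecules of the two sides, product side less reactant side; in this class two molecules become one. The electronic reaction energy of this step, -63.7 kcal/mol, becomes -58.8 kcal/mol with zero-point energy: the correction amounts to +4.9 kcal/mol. Every vibration keeps some energy even at absolute zero, its zero-point energy; two molecules end as one, so free motion has turned into further vibrations, and the product side holds more zero-point energy. Leaving the class aside and counting all 22,029 computed steps in which two molecules become one, none larger than 28 non-hydrogen atoms, around a median of +4.5 kcal/mol, four in five of the corrections lie from +3.4 kcal/mol to +5.6 kcal/mol; where no class is known, add 4.5 kcal/mol to the electronic reaction energy and keep a margin of 1.1 kcal/mol. That margin comes from the classes counted, most of them cycloadditions, and holds less often outside them. +5.1 kcal/mol is the median correction of 241 counted steps of this one class; four in five of them lie from +4.5 kcal/mol to +5.5 kcal/mol; this step lies inside that range. For a further step of the class: add 5.1 kcal/mol to its electronic reaction energy to obtain the one with zero-point energy; margin 0.6 kcal/mol (how far that range reaches from its median); the margins told here describe the correction's spread, not the reaction energy's accuracy. On this step the coarser rule gives -59.2 kcal/mol against -58.8 kcal/mol computed: 0.4 kcal/mol apart, inside the coarser rule's margin of 1.1 kcal/mol. Worked with the class's median, -63.7 kcal/mol plus 5.1 kcal/mol comes to -58.6 kcal/mol, 0.2 kcal/mol from the computed -58.8 kcal/mol, inside the class's margin of 0.6 kcal/mol; the nearer estimate is the class's.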